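Begin with what is drawn: `[CH2:5]=[CH2:3].Fc1ccc([C:1](=[O:8])[O:6][OH:4])cc1>>[CH2:5]1[CH2:3][O:4]1.Fc1ccc([C:1]([OH:8])=[O:6])cc1`. The two reacting carbons, C5 and C3, are the methylene ends of `[CH2:5]=[CH2:3]`, and each carries only hydrogen beside its partner carbon. In `[O:8]=[C:1]([O:6][OH:4])c1ccc(F)cc1`, O4 carries H4 and is bonded to O6. O6 sits on the carbonyl carbon C1, which also bears O8 and a benzene ring with a fluorine atom on it. What has to change? Three bonds form: C5-O4, C3-O4 and H4-O8. Two break: O4-H4 and O4-O6. In the drawing, C5-C3 drops to a single bond, C1-O8 drops to a single bond and O6-C1 rises to a double bond. The right-hand side holds `[CH2:5]1[CH2:3][O:4]1`, a three-membered ring of two carbons and one oxygen. Beside it stands `[O:6]=[C:1]([OH:8])c1ccc(F)cc1`, in which the former H4 sits on O8.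

The step drawn here, read from left to right, is an epoxidation of an alkene by a peracid (the Prilezhaev reaction).

A sceptic wants three things answered here. How high is the barrier? How far apart in energy are the two sides? And how much of each answer belongs to the level at which it was worked out? Before any number, it has to be known where the structures come from. The saddle point and the minima on both sides were optimised at B3LYP-D3(BJ)/def2-SVP, and every other level in this text is a single point on those geometries. Unless the sentence names something else, read every energy as electronic energy at B3LYP-D3(BJ)/def2-SVP in the gas phase and every barrier as measured from the separated molecules.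

For the geometry's own level, the calculation gives a 14.9 kcal/mol barrier above the separated molecules, in electronic energy at B3LYP-D3(BJ)/def2-SVP in the gas phase. Across the whole step stands a reaction energy of -47.1 kcal/mol between the separate, relaxed molecules of the two sides, in electronic energy at B3LYP-D3(BJ)/def2-SVP in the gas phase. Are these numbers tied to that level? The way to find out is to ask the other levels, one at a time.

Take B3LYP/6-31G(d) next. There the same structures carry a 15.4 kcal/mol barrier above the separated molecules, in electronic energy at B3LYP/6-31G(d)//B3LYP-D3(BJ)/def2-SVP in the gas phase. The two sides come out at a reaction energy of -46.4 kcal/mol between the separate, relaxed molecules of the two sides, in electronic energy at B3LYP/6-31G(d)//B3LYP-D3(BJ)/def2-SVP in the gas phase. From B3LYP-D3(BJ)/def2-SVP to B3LYP/6-31G(d)//B3LYP-D3(BJ)/def2-SVP the barrier, counted from the separated molecules, moves by 0.5 kcal/mol: the two values count as about the same; both barriers are in electronic energy in the gas phase.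

What does another functional say on that same basis set? The one to ask is M06-2X/6-31G(d). Its single point comes to a 26.6 kcal/mol barrier above the separated molecules, in electronic energy at M06-2X/6-31G(d)//B3LYP-D3(BJ)/def2-SVP in the gas phase. For the two sides it yields a reaction energy of -53.4 kcal/mol between the separate, relaxed molecules of the two sides, in electronic energy at M06-2X/6-31G(d)//B3LYP-D3(BJ)/def2-SVP in the gas phase. From B3LYP-D3(BJ)/def2-SVP to M06-2X/6-31G(d)//B3LYP-D3(BJ)/def2-SVP the barrier, counted from the separated molecules, rises by 11.7 kcal/mol; both barriers are in electronic energy in the gas phase.

Two levels remain, which share one functional and differ in basis set. What do they report for this saddle point? Begin with ωB97X-D/def2-SVP, whose basis set is that of the geometry. Here the calculation finds a 24.1 kcal/mol barrier above the separated molecules, in electronic energy at ωB97X-D/def2-SVP//B3LYP-D3(BJ)/def2-SVP in the gas phase. Alongside it stands a reaction energy of -52.7 kcal/mol between the separate, relaxed molecules of the two sides, in electronic energy at ωB97X-D/def2-SVP//B3LYP-D3(BJ)/def2-SVP in the gas phase. From B3LYP-D3(BJ)/def2-SVP to ωB97X-D/def2-SVP//B3LYP-D3(BJ)/def2-SVP the barrier, counted from the separated molecules, rises by 9.2 kcal/mol; both barriers are in electronic energy in the gas phase.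

The last question goes to the other basis set, and its single point on the same structures brings a 22.3 kcal/mol barrier above the separated molecules, in electronic energy at ωB97X-D/6-311+G(d,p)//B3LYP-D3(BJ)/def2-SVP in the gas phase. For the two sides there is a reaction energy of -51.5 kcal/mol between the separate, relaxed molecules of the two sides, in electronic energy at ωB97X-D/6-311+G(d,p)//B3LYP-D3(BJ)/def2-SVP in the gas phase. From B3LYP-D3(BJ)/def2-SVP to ωB97X-D/6-311+G(d,p)//B3LYP-D3(BJ)/def2-SVP the barrier, counted from the separated molecules, rises by 7.4 kcal/mol; both barriers are in electronic energy in the gas phase.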